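`C[C:4](=O)[O:2]/[CH:3]=[CH:6]\[C:7](c1ccccn1)=[O:5]>>C[C:4](=O)[O:5]/[C:7](c1ccccn1)=[CH:6]\[CH:3]=[O:2]`

`CC(C)(C)[C:7](/[CH:6]=[CH:3]\[O:2][C:4](C)=O)=[O:5]>>CC(C)(C)/[C:7](=[CH:6]/[CH:3]=[O:2])[O:5][C:4](C)=O`

Each of the two reactions drawn here, read from left to right, is a 1,5-shift of an acyl group between the two oxygens of an enol ester of a 1,3-dicarbonyl compound.

Same in both members: an acetyl group, with C4 as its carbonyl carbon, sits on O2, and a three-carbon chain runs C3, C6, C7. C3 carries O2 and has a double bond to C6; C7 is a ketone carbon with O5 as its carbonyl oxygen. Each reactant is an enol acetate at one end of the chain and a ketone at the other. In the 2-pyridyl member and the tert-butyl member alike, O5-C4 forms and O2-C4 breaks. Along the chain, C7-C6 rises to a double bond, C3-O2 rises to a double bond, O5-C7 drops to a single bond and C6-C3 drops to a single bond. The changed group sits on C7. In the 2-pyridyl member it is a six-membered ring with one nitrogen, attached through the ring carbon next to that nitrogen; in the tert-butyl member it is a quaternary carbon with three methyl groups. As drawn, C7 neither gains nor loses a neighbour, and it is bonded directly to O5, the atom taking the new bond. Each product is an enol acetate with O5 on C7, beside the changed group, and C3 is an aldehyde carbon with O2 as its carbonyl oxygen.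

A barrier means, for both members, the height above the reactant at its lowest located minimum; the barriers are given in electronic energy, in the gas phase; which barrier is the lower is said only for gaps over 1.0 kcal/mol; the energies at both levels rest on the geometries optimised at B3LYP-D3(BJ)/def2-SVP.

At B3LYP/def2-SVP the calculation gives 16.4 kcal/mol for the 2-pyridyl member and 15.2 kcal/mol for the tert-butyl member; between the two lies a gap of 1.2 kcal/mol, the tert-butyl member being the lower.

The 2-pyridyl member comes to a barrier of 14.4 kcal/mol at B3LYP-D3(BJ)/def2-SVP, the tert-butyl member to one of 13.2 kcal/mol; between the two lies a gap of 1.2 kcal/mol, the tert-butyl member being the lower.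

The 2-pyridyl member's barrier moves by -2.0 kcal/mol from B3LYP/def2-SVP to B3LYP-D3(BJ)/def2-SVP, the tert-butyl member's by -2.0 kcal/mol; the gap, the tert-butyl member's barrier less the 2-pyridyl member's, stays at -1.2 kcal/mol: unchanged to the tenth.

Among 311 counted pairs that 235 reactions of the class form, by size, the median move is 0.6 kcal/mol for a barrier and 0.2 kcal/mol for a gap, and eight gaps of ten move by 1.0 kcal/mol or less; 179 of the pairs have a gap that is called at B3LYP/def2-SVP: at B3LYP-D3(BJ)/def2-SVP the order is kept in 159 of these, turned round in none and too close to call in 20; this pair is one of those counted.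

Turning to a further pair of the class, the estimate of the gap at B3LYP-D3(BJ)/def2-SVP is the gap at B3LYP/def2-SVP, to within 1.0 kcal/mol in eight cases of ten; a barrier by itself moves by 0.6 kcal/mol in the median, at least twice as far as a gap (0.2 kcal/mol); these numbers leave aside how near either level comes to the truth.

Worked on this pair: a move of 0.0 kcal/mol, within the allowance of 1.0 kcal/mol; and the order stands: the lower barrier is the tert-butyl member's at B3LYP/def2-SVP and at B3LYP-D3(BJ)/def2-SVP.

How often such an estimate holds was counted on some computed cases of the class; for further cases it may hold less often.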